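Take the groups first, and keep your eye on the reacting atoms of `C[N-:8][N+:9]#[C:6]C(F)(F)F.CO[C:4]#[CH:5]>>CO[c:4]1[c:6](C(F)(F)F)[n:9][n:8](C)[cH:5]1`. What sits on them in `C[N-:8][N+:9]#[C:6]C(F)(F)F`? You see a methyl group on N8, which carries the formal negative charge. Next to it stands N9, with the formal positive charge and a triple bond to C6, and C6 bears a trifluoromethyl group. And in `CO[C:4]#[CH:5]`? A triple bond joins C4 and C5; C4 bears a methoxy group, and C5 bears one hydrogen. As drawn, from left to right, this step is a 1,3-dipolar cycloaddition of a nitrile imine to an alkyne. Which bonds must you draw? Two bonds form: C6-C4 joins the carbon with the trifluoromethyl group to the carbon with the methoxy group, and N8-C5 joins the nitrogen with the methyl group to the carbon with the hydrogen. What do you have at the end? You have `CO[c:4]1[c:6](C(F)(F)F)[n:9][n:8](C)[cH:5]1`, a five-membered ring with N8 and N9 as neighbours and with both formal charges gone. C4 now bears the methoxy group, C6 the trifluoromethyl group, C5 the hydrogen and N8 the methyl group, while N9 is a bare ring nitrogen. Both barriers are electronic energies in the gas phase, counted from the separated molecules, on geometries from B3LYP-D3(BJ)/def2-SVP. From M06-2X/def2-TZVP to ωB97M-V/def2-TZVP this step's barrier goes from 10.6 kcal/mol to 8.9 kcal/mol: by -1.7 kcal/mol. That move has a median of -1.5 kcal/mol in its class (112 steps computed alike) and runs from -2.1 kcal/mol to -1.1 kcal/mol in eight of ten: this step lies inside that span. A next step of this class computed alike: its barrier at M06-2X/def2-TZVP plus the class's median, give or take 0.6 kcal/mol, is what to expect at ωB97M-V/def2-TZVP: it held in eight of ten or more of these steps. This step's own barriers, 10.6 kcal/mol at M06-2X/def2-TZVP and 8.9 kcal/mol at ωB97M-V/def2-TZVP, differ by 1.7 kcal/mol; the sum with the median, 9.1 kcal/mol, is 0.2 kcal/mol off, within the allowance. This step is itself among the 112 steps counted.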